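`C[C:4](C)=[CH:6][CH2:8][O:3][S@@:2](=O)C(F)F`

Two methyl groups sit on C4, one end of a carbon-carbon double bond. C6, the other end, carries one hydrogen, and next to it C8 is a methylene group joined to O3. O3 leads on to S2, which bears a second oxygen and the difluoromethyl group.

The step as drawn is `C[C:4](C)=[CH:6][CH2:8][O:3][S@@:2](=O)C(F)F>>C[C:4](C)([CH:6]=[CH2:8])[S:2](=O)(C(F)F)=[O:3]`. The step drawn here, read from left to right, is a [2,3] rearrangement of an allyl sulfinate to an allyl sulfone.

Which bonds change? C4-S2 forms and C8-O3 breaks. C4-C6 drops to a single bond, C6-C8 rises to a double bond, and O3-S2 rises to a double bond. In the product, S2 carries two oxygens, the difluoromethyl group and C4, while C4 carries its two methyl groups, S2 and the vinyl group.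

What is the shape of the crossing point between the two minima? At the saddle point the reacting atoms form a ring of five atoms: S2, O3, C8, C6 and C4. That saddle point and the minima on both sides were optimised at B3LYP-D3(BJ)/def2-SVP in gas phase, and each further level here is a single point on those structures.

How high is the barrier, and how far does its number differ from level to level? What follows is electronic energy at B3LYP-D3(BJ)/def2-SVP in the gas phase, with each barrier counted from the reactant at its lowest located minimum, wherever nothing else is named. The calculation gives a 31.5 kcal/mol barrier in electronic energy above the reactant at its lowest located minimum at B3LYP-D3(BJ)/def2-SVP in the gas phase. For the two ends of the step it has a reaction energy that comes to 5.6 kcal/mol in electronic energy between the reactant and the product, each at its lowest located minimum at B3LYP-D3(BJ)/def2-SVP in the gas phase.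

What does M06-2X/6-311+G(d,p) give? This single point yields a 37.5 kcal/mol barrier in electronic energy above the reactant at its lowest located minimum at M06-2X/6-311+G(d,p)//B3LYP-D3(BJ)/def2-SVP in the gas phase. The step here carries a reaction energy that comes to 5.1 kcal/mol in electronic energy between the reactant and the product, each at its lowest located minimum at M06-2X/6-311+G(d,p)//B3LYP-D3(BJ)/def2-SVP in the gas phase. Set against B3LYP-D3(BJ)/def2-SVP, M06-2X/6-311+G(d,p)//B3LYP-D3(BJ)/def2-SVP raises the barrier, counted from the reactant at its lowest located minimum, by 6.0 kcal/mol; both barriers are in electronic energy in the gas phase.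

And ωB97X-D/6-311+G(d,p), which keeps that basis set under another functional? Here the computed step has a 34.9 kcal/mol barrier in electronic energy above the reactant at its lowest located minimum at ωB97X-D/6-311+G(d,p)//B3LYP-D3(BJ)/def2-SVP in the gas phase. Its two ends are linked by a reaction energy that comes to 3.8 kcal/mol in electronic energy between the reactant and the product, each at its lowest located minimum at ωB97X-D/6-311+G(d,p)//B3LYP-D3(BJ)/def2-SVP in the gas phase. Set against B3LYP-D3(BJ)/def2-SVP, ωB97X-D/6-311+G(d,p)//B3LYP-D3(BJ)/def2-SVP raises the barrier, counted from the reactant at its lowest located minimum, by 3.4 kcal/mol; both barriers are in electronic energy in the gas phase.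

What remains is ωB97M-V/def2-TZVP, the last of the single points. It assigns the step a 32.2 kcal/mol barrier in electronic energy above the reactant at its lowest located minimum at ωB97M-V/def2-TZVP//B3LYP-D3(BJ)/def2-SVP in the gas phase. Between the two ends stands a reaction energy that comes to -5.7 kcal/mol in electronic energy between the reactant and the product, each at its lowest located minimum at ωB97M-V/def2-TZVP//B3LYP-D3(BJ)/def2-SVP in the gas phase. Set against B3LYP-D3(BJ)/def2-SVP, ωB97M-V/def2-TZVP//B3LYP-D3(BJ)/def2-SVP moves the barrier, counted from the reactant at its lowest located minimum, by 0.7 kcal/mol: the two values count as about the same; both barriers are in electronic energy in the gas phase.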